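Start with what sits around the reacting atoms. The first partner, `C[C:1](=[O:8])[CH:6]=[C:10]=[O:2]`, is a chain in which a methyl group sits on C1, C1 carries the ketone oxygen O8, and C6 with its one hydrogen links C1 to the ketene carbon C10, which ends in O2. The second partner, `CS[C:4]#[CH:7]`, is an alkyne with a methylthio group on C4 and a lone hydrogen on C7. The product, `CS[c:4]1[o:8][c:1](C)[cH:6][c:10](=[O:2])[cH:7]1`, is a six-membered ring that holds one oxygen, with the methyl group and the methylthio group on the two ring carbons next to that oxygen and a carbonyl group across from it.

Going from one drawing to the other, two bonds form. O8-C4 forms between the ketone oxygen and the sulfur-bearing alkyne carbon. C10-C7 forms between the ketene carbon and the alkyne end that bears the hydrogen. Inside the chain, O8-C1 drops to a single bond and C1-C6 rises to a double bond. C6-C10 drops to a single bond as well, and in the alkyne C4-C7 drops from a triple to a double bond. O2 stays on C10 and becomes the ring carbonyl oxygen of the product.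

The saddle point and the minima on both sides were optimised at B3LYP-D3(BJ)/def2-SVP, and every other level named below is a single point on those structures. As a matter of bookkeeping, energies are given in electronic energy at B3LYP-D3(BJ)/def2-SVP in the gas phase, unless something else is named, and a barrier is counted from the separated molecules.

How high is the barrier for joining these two molecules, and by how much does the answer differ when the same structures are handed to another level? How does the energy of the whole reaction come out at each of them?

The shifts come first, one level after another. Keeping the basis set and changing to the second hybrid, going from B3LYP-D3(BJ)/def2-SVP to PBE0-D3(BJ)/def2-SVP//B3LYP-D3(BJ)/def2-SVP, in electronic energy in the gas phase, moves the barrier, counted from the separated molecules, by 0.2 kcal/mol, which counts as about the same. With the third method on that same basis set, going from B3LYP-D3(BJ)/def2-SVP to ωB97X-D/def2-SVP//B3LYP-D3(BJ)/def2-SVP, in electronic energy in the gas phase, raises the barrier, counted from the separated molecules, by 5.9 kcal/mol. For the Pople-type basis set, going from B3LYP-D3(BJ)/def2-SVP to ωB97X-D/6-311+G(d,p)//B3LYP-D3(BJ)/def2-SVP, in electronic energy in the gas phase, raises the barrier, counted from the separated molecules, by 7.4 kcal/mol. With the triple-zeta set, going from B3LYP-D3(BJ)/def2-SVP to ωB97X-D/def2-TZVP//B3LYP-D3(BJ)/def2-SVP, in electronic energy in the gas phase, raises the barrier, counted from the separated molecules, by 8.4 kcal/mol.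

Now the barriers themselves: with the saddle point and the minima on both sides kept as optimised at B3LYP-D3(BJ)/def2-SVP, the barrier in electronic energy above the separated molecules in the gas phase comes to 5.4 kcal/mol at B3LYP-D3(BJ)/def2-SVP, 5.2 kcal/mol at PBE0-D3(BJ)/def2-SVP, 12.8 kcal/mol at ωB97X-D/6-311+G(d,p), 11.3 kcal/mol at ωB97X-D/def2-SVP and 13.9 kcal/mol at ωB97X-D/def2-TZVP.

The reaction energies go in the same order of levels. The geometry's own level gives a -63.6 kcal/mol reaction energy in electronic energy between the separate, relaxed molecules of the two sides at B3LYP-D3(BJ)/def2-SVP in the gas phase. Next stands a -71.1 kcal/mol reaction energy in electronic energy between the separate, relaxed molecules of the two sides at PBE0-D3(BJ)/def2-SVP//B3LYP-D3(BJ)/def2-SVP in the gas phase. Then comes a -64.7 kcal/mol reaction energy in electronic energy between the separate, relaxed molecules of the two sides at ωB97X-D/def2-SVP//B3LYP-D3(BJ)/def2-SVP in the gas phase. The fourth entry is a -57.4 kcal/mol reaction energy in electronic energy between the separate, relaxed molecules of the two sides at ωB97X-D/6-311+G(d,p)//B3LYP-D3(BJ)/def2-SVP in the gas phase. The series closes with a -56.7 kcal/mol reaction energy in electronic energy between the separate, relaxed molecules of the two sides at ωB97X-D/def2-TZVP//B3LYP-D3(BJ)/def2-SVP in the gas phase.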